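As drawn, `CC(=O)[C:5]#[N+:1][O-:8]` carries an acetyl group on C5, the carbon end of the linear unit made of C5, N1 and O8, with the formal positive charge on N1 and the negative one on O8. Its partner `[CH:7]#[C:2]C(=O)OCC` bears an ethyl ester group on C2, while C7 has only a hydrogen. In the product `CCOC(=O)[c:2]1[cH:7][o:8][n:1][c:5]1C(C)=O` the acetyl and ester groups stand on neighbouring ring carbons. C5-C2 forms and O8-C7 forms, and the reacting atoms make a ring of five atoms at the transition state.

The forecaster reasoned that both partners carry carbonyl groups that pull electrons, so that no push-pull pairing should speed the addition. It reasoned that the acetyl group would stabilise the starting dipole and would add to the climb. Against this, the forecaster judged the dipole to be small and reactive, and it thought the ester would make the alkyne a good partner. For the reaction energy, the forecaster argued that two pi bonds would be traded for two sigma bonds, and that the heteroaromatic ring would add further stabilisation.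

A convention for the energies is needed at this point: what follows is electronic energy at ωB97M-V/def2-TZVP on geometries from B3LYP-D3(BJ)/def2-SVP in the gas phase wherever nothing else is named, with each barrier counted from the separated molecules. For the climb to the saddle point the calculation gives a 9.8 kcal/mol barrier in electronic energy above the separated molecules at ωB97M-V/def2-TZVP//B3LYP-D3(BJ)/def2-SVP in the gas phase. The blind forecast of 13.0 kcal/mol for the barrier in electronic energy above the separated molecules at ωB97M-V/def2-TZVP//B3LYP-D3(BJ)/def2-SVP in the gas phase was 3.2 kcal/mol too high. The product side lies at a reaction energy of -89.8 kcal/mol in electronic energy between the separate, relaxed molecules of the two sides at ωB97M-V/def2-TZVP//B3LYP-D3(BJ)/def2-SVP in the gas phase. On that quantity, the blind forecast of -76.0 kcal/mol for the reaction energy in electronic energy between the separate, relaxed molecules of the two sides at ωB97M-V/def2-TZVP//B3LYP-D3(BJ)/def2-SVP in the gas phase was 13.8 kcal/mol too high.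

The same saddle point can be quoted with other numbers once the level is changed: with the saddle point and the minima on both sides kept as optimised at B3LYP-D3(BJ)/def2-SVP, the barrier in electronic energy above the separated molecules in the gas phase comes to 5.8 kcal/mol at B3LYP-D3(BJ)/def2-SVP, 8.8 kcal/mol at M06-2X/6-31G(d), 12.8 kcal/mol at ωB97X-D/def2-TZVP and 9.8 kcal/mol at ωB97M-V/def2-TZVP. Against the geometry's own level, in electronic energy in the gas phase, the change from B3LYP-D3(BJ)/def2-SVP to M06-2X/6-31G(d)//B3LYP-D3(BJ)/def2-SVP raises the barrier, counted from the separated molecules, by 3.1 kcal/mol. For the remaining functional, in electronic energy in the gas phase, the change from B3LYP-D3(BJ)/def2-SVP to ωB97X-D/def2-TZVP//B3LYP-D3(BJ)/def2-SVP raises the barrier, counted from the separated molecules, by 7.0 kcal/mol.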